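Start with the drawing and look at what sits on the reacting atoms: `C[C:4](=[S:1])[O:9][c:5]1cccc(-c2ccncc2)c1>>C[C:4]([S:1][c:5]1cccc(-c2ccncc2)c1)=[O:9]`. As drawn, from left to right, this step is a 1,3 shift of an aryl group from oxygen to sulfur in O-aryl thiono compounds.

What do you see on the left? You see a thiono ester. C4 carries a methyl group, a double bond to S1 and a single bond to O9, and O9 links C4 to C5, a carbon of a benzene ring. What else does that ring carry? Count round from C5 and you reach a pyridine ring at the meta position, joined through the carbon opposite the pyridine nitrogen. And what are the neighbours of C5? They are O9 and two ring carbons, with no hydrogen on C5. S1 has C4 as its sole partner on this side.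

Now the right-hand side. What is this molecule? It is a thioester: C4 is now a carbonyl carbon with O9 as its oxygen, and S1 is the link between C4 and the ring. Which bonds are new, and which are gone? C5-S1 forms, a new bond between the ring carbon and sulfur. C5-O9 breaks. O9-C4 rises to a double bond. C4-S1 drops to a single bond. Which atom has changed its partner at the ring? C5 is the one: it passes from O9 to S1, and O9 is left bonded to C4 alone.

The geometries come from B3LYP-D3(BJ)/def2-SVP and stay the same at both levels; electronic energies in the gas phase are used throughout; by reaction energy is meant the difference between the reactant and the product, each at its lowest located minimum. The reaction energy of this step is -11.3 kcal/mol at M06-2X/def2-TZVP, -12.5 kcal/mol at ωB97M-V/def2-TZVP; that is a shift of -1.2 kcal/mol. For this class (253 counted steps), the median shift is -1.2 kcal/mol, with eight of ten between -1.5 kcal/mol and -1.1 kcal/mol; this step is among those counted and lies inside that span. For a further step in this class, the reaction energy at ωB97M-V/def2-TZVP is estimated as the one at M06-2X/def2-TZVP less 1.2 kcal/mol, usually to within 0.3 kcal/mol, that span's farthest reach from its median; that margin is on the change of level alone. On this step -11.3 kcal/mol less 1.2 kcal/mol gives -12.5 kcal/mol, which is the value computed at ωB97M-V/def2-TZVP to the tenth; without the median shift the two values lie 1.2 kcal/mol apart.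

How often such an estimate holds was counted on some computed cases of the class; for further cases it may hold less often.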